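A methoxy group and a nitro group sit at the reacting atoms of this step, drawn here as `CO[c:4]1o[cH:8][cH:5][cH:7]1.O=[N+]([O-])[CH:9]=[CH2:1]>>CO[C@@:4]12O[C@@H:8]([CH:5]=[CH:7]1)[C@H:9]([N+](=O)[O-])[CH2:1]2`. The step drawn here, read from left to right, is a Diels-Alder reaction.

Where exactly do these groups stand? The diene `CO[c:4]1[cH:7][cH:5][cH:8]o1` is a methoxyfuran, a ring of five atoms: four carbons and one oxygen. Its double bonds are C4-C7 and C5-C8, joined through the single bond C7-C5. C4 carries the methoxy group and is bonded to the ring oxygen. C8, the other carbon bonded to that oxygen, carries one hydrogen, and C7 and C5 carry one hydrogen each. The partner `[CH2:1]=[CH:9][N+](=O)[O-]` is nitroethene: C9 carries the nitro group and one hydrogen, and C1 is the methylene end.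

Which atoms meet? C4, the carbon with the methoxy group, meets the methylene end C1. C8 meets C9, the carbon with the nitro group. Two bonds form: C4-C1 and C8-C9.

What becomes of the double bonds? C4-C7 drops to a single bond, and so does C5-C8. C1-C9 drops to a single bond as well. C7-C5 rises to a double bond.

What shape does the saddle point have? There the reacting atoms form a ring of six atoms, and the shape is exo.

What is new in the product `CO[C@:4]12[CH:7]=[CH:5][C@H:8](O1)[C@H:9]([N+](=O)[O-])[CH2:1]2`? It is bicyclic, with the ring oxygen bridging C4 and C8. C4 now bears the methoxy group, the ring oxygen, C7 and C1. C8 bears the ring oxygen, C5, C9 and one hydrogen, and C9 bears the nitro group, C8, C1 and one hydrogen.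

Both barriers are electronic energies in the gas phase, counted from the separated molecules, on geometries from B3LYP-D3(BJ)/def2-SVP. This step's barrier is 11.0 kcal/mol at B3LYP-D3(BJ)/def2-SVP and 15.3 kcal/mol at B3LYP-D3(BJ)/def2-TZVP: it moves by +4.3 kcal/mol. For that change the class's median is +4.1 kcal/mol over 3,831 steps computed alike; eight of ten lie between +3.3 kcal/mol and +5.1 kcal/mol; this step lies inside that span. The barrier at B3LYP-D3(BJ)/def2-SVP with the class's median added came within 1.0 kcal/mol of the barrier at B3LYP-D3(BJ)/def2-TZVP in eight of ten or more of these steps: allow for as much on a next step of the class. This step's own sum, 15.1 kcal/mol, misses its barrier at B3LYP-D3(BJ)/def2-TZVP by 0.2 kcal/mol: within the allowance.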